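Which bonds have to be made and broken between the labelled atoms in `CC[C@H:9](C(C)C)[C:6](=O)[CH:5]=[N+:2]=[N-:1]>>CC[C@H:9](C(C)C)[CH:5]=[C:6]=O.[N:2]#[N:1]`, and what barrier does this step carry?

As drawn, from left to right, this step is a Wolff rearrangement.

C9-C5 forms, C9-C6 breaks and C5-N2 breaks, so one bond is made and two are broken. The reacting atoms are C9, C6, C5, N2 and N1, and all of them lie in one chain of the single reactant molecule.

That reactant, `CC[C@@H:9]([C:6](=O)[CH:5]=[N+:2]=[N-:1])C(C)C`, is a diazo ketone. C6 is the ketone carbon: it carries the oxygen by a double bond, and its two single bonds run to C9 and C5. C5 is the diazo carbon: it bears one hydrogen, its single bond to C6 and its double bond to N2. N2 carries the formal positive charge and N1 the formal negative charge, and the two nitrogens are joined by a double bond as drawn, with N1 at the end of the chain. C9 is a stereocentre: it bears one hydrogen, an ethyl group and an isopropyl group, and its fourth bond runs to C6. The hydrogen and the two alkyl groups on C9 take part in none of the bonds that change, and the same holds for the carbon-oxygen bond at C6.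

Two molecules stand on the right, both free of formal charges. In the ketene `CC[C@@H:9]([CH:5]=[C:6]=O)C(C)C`, C6-C5 rises to a double bond, so that C5 bears C9, its hydrogen and C6, while C6 bears the oxygen and C5 and carries no other group. C9 is drawn as a stereocentre here too. The second molecule is dinitrogen, `[N:2]#[N:1]`, in which N2-N1 rises to a triple bond.

Counted from the reactant at its lowest located minimum; in this class one molecule passes through the saddle point; all at B3LYP-D3(BJ)/def2-SVP, geometries and harmonic frequencies too, as an ideal gas at 298.15 K and 1 atm.

Added here are the changes in zero-point energy and thermal enthalpy and the entropy term, which is minus the temperature times the change in entropy.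

41.9 kcal/mol in electronic energy, 37.5 kcal/mol in free energy: a correction of -4.4 kcal/mol.

One molecule keeps its translation and nearly all its rotation: the entropy term alone comes to -1.5 kcal/mol.

Over 104 counted reactions of the class: a median of -4.9 kcal/mol, -5.6 kcal/mol to -3.6 kcal/mol for four in five; here it lies inside that range.

Taking 4.9 kcal/mol off the electronic barrier of each of these reactions gave the one in free energy to within 1.3 kcal/mol in at least four cases in five: the margin to keep.

Here: 41.9 kcal/mol less 4.9 kcal/mol leaves 37.0 kcal/mol, against 37.5 kcal/mol computed: 0.5 kcal/mol apart, inside the margin. B3LYP-D3(BJ)/def2-SVP puts this step's electronic barrier too high: on the same geometries ωB97M-V/def2-TZVP gives 31.7 kcal/mol.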